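Let us put the first reaction on the board and read off what sits where: `Fc1ccc([C:8]#[N+:6][O-:5])cc1.FC(F)(F)[C:3]#[CH:2]>>Fc1ccc(-[c:8]2[n:6][o:5][c:3](C(F)(F)F)[cH:2]2)cc1`. The nitrile oxide `[O-:5][N+:6]#[C:8]c1ccc(F)cc1` carries its fluorophenyl ring on C8, and its two reacting ends are C8 and O5. The partner here is `[CH:2]#[C:3]C(F)(F)F`, where C2 bears a hydrogen and C3 bears the trifluoromethyl group. For the second reaction we keep the nitrile oxide and swap the partner for `[CH:2]#[C:3]CO`, where C3 bears a hydroxymethyl group. Nothing else changes on the board. So the change sits directly on an atom that receives a new bond: O5-C3 forms, C8-C2 forms, and a ring of five atoms closes.

The forecaster reasoned that a trifluoromethyl group on C3 would pull strongly by induction and lower the empty orbital of the alkyne. It expected a tighter match between that orbital and the filled orbital of the dipole. To the forecaster the hydroxymethyl group would be only weakly withdrawing. The forecaster concluded that the trifluoromethyl member would have the lower barrier. The forecaster guessed a size for the gap between the two barriers as well.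

What follows is electronic energy at ωB97M-V/def2-TZVP on geometries from B3LYP-D3(BJ)/def2-SVP in the gas phase, with each barrier counted from the separated molecules, wherever nothing else is named. On the order of the two barriers, the blind forecast that the trifluoromethyl member would have the lower barrier does not hold: the barrier in electronic energy above the separated molecules at ωB97M-V/def2-TZVP//B3LYP-D3(BJ)/def2-SVP in the gas phase for the hydroxymethyl member, 11.4 kcal/mol, is lower than that for the trifluoromethyl member, 12.6 kcal/mol. The blind forecast of 2.0 kcal/mol for the gap by which the trifluoromethyl member would lie below the other, both barriers taken in electronic energy above the separated molecules at ωB97M-V/def2-TZVP//B3LYP-D3(BJ)/def2-SVP in the gas phase, came out 3.2 kcal/mol too large. Stated from one member to the other, the barrier in electronic energy above the separated molecules at ωB97M-V/def2-TZVP//B3LYP-D3(BJ)/def2-SVP in the gas phase of the hydroxymethyl member lies 1.2 kcal/mol below that of the trifluoromethyl member. One more pair of barriers belongs on the board beside it: the barrier in electronic energy above the separated molecules at B3LYP-D3(BJ)/def2-SVP in the gas phase for the trifluoromethyl member, 9.0 kcal/mol, is higher than that for the hydroxymethyl member, 6.0 kcal/mol.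

Now we open up the two transition states and take the bonds one at a time. The varied group stands on C3. The bond to ask about now is O5-C3. O5-C3 at the transition state of the hydroxymethyl member, 2.48 Å, is longer than that bond at the transition state of the trifluoromethyl member, 2.29 Å. Next we go to the other end of the triple bond, where C2 meets C8. C8-C2 at the transition state of the hydroxymethyl member, 2.16 Å, is shorter than that bond at the transition state of the trifluoromethyl member, 2.23 Å.

Distances are one ruler, and bond orders are another. Bond orders are Wiberg bond orders in the IAO basis, at B3LYP-D3(BJ)/def2-SVP. How much of the change in bond order have the two forming bonds made at the saddle point? The mean share of their change in bond order that the two forming bonds have made at the transition state of the trifluoromethyl member, 19%, and that at the transition state of the hydroxymethyl member, 19%, are about the same. And where on the path do the two saddle points sit? The transition state is early in both members. How evenly do the two new bonds share the work? The synchronicity at the transition state of the trifluoromethyl member, 0.88, is larger than that at the transition state of the hydroxymethyl member, 0.76. Where does the step end for each member? The reaction energy in electronic energy between the separate, relaxed molecules of the two sides at ωB97M-V/def2-TZVP//B3LYP-D3(BJ)/def2-SVP in the gas phase for the trifluoromethyl member, -86.7 kcal/mol, and that for the hydroxymethyl member, -86.3 kcal/mol, are about the same.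

Does the C8-C2 distance at the transition state go along with the barrier here?

In this pair the lower barrier in electronic energy above the separated molecules at ωB97M-V/def2-TZVP//B3LYP-D3(BJ)/def2-SVP in the gas phase goes with the shorter C8-C2 distance at the transition state.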